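Let's put the step on the board: `N#CC[C:6](/[CH:9]=[CH:5]/COC[CH:8]=[CH2:7])=[CH2:3]>>N#CC[C:6]1=[CH:9][C@@H:5]2COC[C@@H:8]2[CH2:7][CH2:3]1`.

Two bonds have to be made: C5-C8 forms and C3-C7 forms. No bond has to be broken outright. Around those two, the drawing rearranges: C5-C9 drops to a single bond, C6-C3 drops to a single bond, C8-C7 drops to a single bond, and C9-C6 rises to a double bond. Let's trace the atoms. C5 and C8 are joined through a methylene, the oxygen and a second methylene, so C5-C8 closes a five-membered ring that holds the oxygen. C3-C7 closes a six-membered carbon ring, running through C3, C6, C9, C5, C8 and C7. The cyanomethyl arm on C6 is drawn alike on both sides.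

As drawn, from left to right, this step is an intramolecular Diels-Alder reaction.

The calculation locates the saddle point and the minima on both sides at B3LYP-D3(BJ)/def2-SVP, and at that saddle point the ring fusion is cis. The levels PBE0-D3(BJ)/def2-TZVP and ωB97X-D/def2-SVP are single points on those geometries. Our questions are plain. How high is the barrier at the geometry's own level? What does each single point make of it? And by how much does each one differ?

Let us fix our terms: unless something else is named, barriers are counted from the reactant at its lowest located minimum and given in electronic energy, in the gas phase, at B3LYP-D3(BJ)/def2-SVP. Starting from the structures on the board, the calculation arrives at a 20.5 kcal/mol barrier above the reactant at its lowest located minimum, in electronic energy at B3LYP-D3(BJ)/def2-SVP in the gas phase. Turning to the first single point, we have a 20.1 kcal/mol barrier above the reactant at its lowest located minimum, in electronic energy at PBE0-D3(BJ)/def2-TZVP//B3LYP-D3(BJ)/def2-SVP in the gas phase. The second single point brings a 24.2 kcal/mol barrier above the reactant at its lowest located minimum, in electronic energy at ωB97X-D/def2-SVP//B3LYP-D3(BJ)/def2-SVP in the gas phase.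

Now the other end of the path, the bicyclic product on the right of our drawing. How does its energy stand against the reactant? For the geometry's own level we write down a reaction energy of -38.2 kcal/mol between the reactant and the product, each at its lowest located minimum, in electronic energy at B3LYP-D3(BJ)/def2-SVP in the gas phase. Beside it goes a reaction energy of -44.4 kcal/mol between the reactant and the product, each at its lowest located minimum, in electronic energy at PBE0-D3(BJ)/def2-TZVP//B3LYP-D3(BJ)/def2-SVP in the gas phase. The third entry on the board is a reaction energy of -46.6 kcal/mol between the reactant and the product, each at its lowest located minimum, in electronic energy at ωB97X-D/def2-SVP//B3LYP-D3(BJ)/def2-SVP in the gas phase.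

Back to the barrier, and to how each single point stands against the geometry's own level. In electronic energy in the gas phase, the change from B3LYP-D3(BJ)/def2-SVP to PBE0-D3(BJ)/def2-TZVP//B3LYP-D3(BJ)/def2-SVP moves the barrier, counted from the reactant at its lowest located minimum, by 0.4 kcal/mol: the two values count as about the same. Then the second single point, taken the same way: in electronic energy in the gas phase, the change from B3LYP-D3(BJ)/def2-SVP to ωB97X-D/def2-SVP//B3LYP-D3(BJ)/def2-SVP raises the barrier, counted from the reactant at its lowest located minimum, by 3.7 kcal/mol.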